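`CC(C)[C:2](=O)[NH:5][CH3:8]`

Four atoms make up the ring at the saddle point of this step: C2, N5, C8 and H8, joined in that order and closed by H8 back to C2. The reaction as drawn is `CC(C)[C:2](=O)[NH:5][CH3:8]>>[NH:5]=[CH2:8].CC(C)[CH:2]=O`. A class here gathers steps in which the same bonds change; in this step a carbon-hydrogen bond forms, a carbon-hydrogen bond breaks, a carbon-nitrogen bond breaks and a carbon-nitrogen single bond becomes a double bond; its fellow members are steps that start from one molecule, from two public data sets, recomputed here. In the steps of one class the same bonds change and the same ones share an atom; the members have at most 10 non-hydrogen atoms.

The starting molecule is a secondary amide. Its carbonyl carbon C2 carries a doubly bonded oxygen, the amide nitrogen N5 and an isopropyl group, whose central carbon bears two methyl groups. N5 carries one hydrogen and the methyl carbon C8, and C8 carries three hydrogens, one of them named H8. C2 and C8 share no bond as drawn; N5 links them in the amide. On the bond side: C8-H8 breaks, N5-C2 breaks, C2-H8 forms, and C8-N5 rises to a double bond. The products are two separate molecules. One is an aldehyde, with the former H8 on C2 where N5 stood, beside the oxygen and the isopropyl group. The other is an imine: C8 bears two hydrogens and a double bond to N5, and N5 bears one hydrogen.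

The two barriers are taken from the minimum at the reactant end of the path; one level serves throughout, B3LYP-D3(BJ)/def2-SVP in the gas phase, for geometries and harmonic frequencies too; in this class one molecule passes through the saddle point. No vibration is ever at rest; what all of them keep at absolute zero is the zero-point energy, and its change enters the barrier. With zero-point energy the barrier of this step reads 89.0 kcal/mol, in electronic energy 93.1 kcal/mol: they differ by the correction, -4.1 kcal/mol. 83 of this class's steps give a median correction of -4.1 kcal/mol; their middle four fifths span -5.1 kcal/mol to -3.6 kcal/mol; the step told here lies inside that range. Taking 4.1 kcal/mol off the electronic barrier of each of these steps gave the one with zero-point energy to within 1.0 kcal/mol in at least four cases in five: the margin to keep. Here: 93.1 kcal/mol less 4.1 kcal/mol leaves 89.0 kcal/mol, against 89.0 kcal/mol computed: 0.0 kcal/mol apart, inside the margin.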